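`C=C/[CH:2]=[N+:8](\C)[CH2-:5].N#CC[CH:4]=[CH2:6]`

What does one group on C2 do to the barrier of this ring formation?

I start with the vinyl member: `C=C/[CH:2]=[N+:8](\C)[CH2-:5].N#CC[CH:4]=[CH2:6]>>C=C[C@@H:2]1[N:8](C)[CH2:5][C@@H:4](CC#N)[CH2:6]1`. The acetyl member is drawn the same way: `CC(=O)/[CH:2]=[N+:8](\C)[CH2-:5].N#CC[CH:4]=[CH2:6]>>CC(=O)[C@H:2]1[N:8](C)[CH2:5][C@H:4](CC#N)[CH2:6]1`. I read the atoms. C2 is doubly bonded to N8. N8 bears the formal positive charge, and C5 on it bears the formal negative charge. The other molecule is an alkene, with C6 at its open end and C4 carrying the cyanomethyl group. Two bonds form: C2-C6 and C5-C4. C6-C4 drops to a single bond, and so does C2-N8. The product ring has five atoms: C2, N8, C5, C4 and C6.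

Now the change. The vinyl or acetyl group is attached directly to C2. So the varied group sits on an atom that gains a bond. Everything else in the two drawings is identical, apart from the handedness of the products, which is arbitrary, as each reaction gives both enantiomers.

That leaves three questions. Does the swap move the barrier, and in which direction? Which new bond answers to it, the one at C2 or the one at C5? What happens to the charge at the two ends of the dipole?

I fix my terms before any energy. The setting, unless another is named: electronic energy, ωB97M-V/def2-TZVP//B3LYP-D3(BJ)/def2-SVP, the gas phase, with a barrier measured from the separated molecules. The barrier comes first. The calculation finds that going from the acetyl member to the vinyl member lowers the barrier in electronic energy above the separated molecules at ωB97M-V/def2-TZVP//B3LYP-D3(BJ)/def2-SVP in the gas phase by 4.5 kcal/mol, from 2.0 kcal/mol to -2.5 kcal/mol.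

Now each transition state. The vinyl one is exo. The acetyl one is exo, with its carbonyl group turned s-cis to the reacting C2-N8 double bond. I need my terms for bonds and atoms there as well. The charges are IAO charges and the bond orders are of Wiberg's kind, in the IAO basis, at B3LYP-D3(BJ)/def2-SVP. The transition state is early in both members.

The group stands on C2. I start with C2-C6. How far has it come? The share of its change in bond order that C2-C6 has made at the transition state of the vinyl member, 23%, is smaller than that at the transition state of the acetyl member, 29%. Now C5-C4, the new bond at the other end of the dipole. In the calculation, the share of its change in bond order that C5-C4 has made at the transition state of the acetyl member, 32%, is larger than that at the transition state of the vinyl member, 26%.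

I check each member on its own. At the transition state of the vinyl member, C5-C4 and C2-C6 are about equally far along. Turning to the other one, at the transition state of the acetyl member, C5-C4 and C2-C6 are about equally far along.

Charges next, at the atom carrying the group. The charge on C2 at the transition state of the vinyl member, -0.10 e, is more positive than that at the transition state of the acetyl member, -0.16 e. The alkene carbons are C6 and C4. The two members are about the same in the charge on C6 and the charge on C4, all at the transition state.

Where does the step end? The reaction energy in electronic energy between the separate, relaxed molecules of the two sides at ωB97M-V/def2-TZVP//B3LYP-D3(BJ)/def2-SVP in the gas phase for the acetyl member, -61.1 kcal/mol, is higher than that for the vinyl member, -71.0 kcal/mol.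

The calculation holds a second pair of barriers, from the method of the geometries. The barrier in electronic energy above the separated molecules at B3LYP-D3(BJ)/def2-SVP in the gas phase for the acetyl member, -1.3 kcal/mol, is higher than that for the vinyl member, -4.5 kcal/mol.

One atom remains: C5, at the other end of the dipole from C2. The charge on C5 at the transition state of the acetyl member, -0.22 e, is more positive than that at the transition state of the vinyl member, -0.28 e.

Does the charge on C5 go along with the barrier in this pair?

In this pair the lower barrier in electronic energy above the separated molecules at ωB97M-V/def2-TZVP//B3LYP-D3(BJ)/def2-SVP in the gas phase goes with the more negative charge on C5 at the transition state.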